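Both channels share the same two reactants and the same kind of event. The methoxyamine `N[O:4][CH3:1]` gives up its methyl carbon C1 and its oxygen O4 to the two carbons of the double bond in the enol `C[C:3](C)=[CH:2]O`. In both, C1-O4 breaks, C3-C2 drops to a single bond, and the four reacting atoms form a ring of four atoms at the transition state. Each product side is one molecule.

The fork lies in which way round the methoxyamine adds. C2 carries the hydroxyl group and C3 carries the two methyl groups. In channel 2 C1-C3 forms and O4-C2 forms, giving `C[C:3](C)([CH3:1])[C@@H:2](O)[O:4]N`, where a tert-butyl group sits next to a carbon with two oxygens on it. In channel 1 C1-C2 forms and O4-C3 forms, giving `C[C@@H](O)C(C)(C)ON`, where the aminooxy group sits on the carbon with the two methyl groups. How far has each bond come at each saddle point? How high is each barrier? Where do the two saddle points differ?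

Take channel 2 to begin with. Its optimised saddle point has lengths of 2.38 Å for C1-C3 and 1.87 Å for O4-C2 and 2.03 Å for C1-O4 at the transition state of channel 2. Among the two bonds to oxygen, O4-C2 at the transition state of channel 2, 1.87 Å, is shorter than C1-O4, 2.03 Å. A word on the yardstick for progress: bond orders are Wiberg bond orders in the IAO basis, at B3LYP-D3(BJ)/def2-SVP on the data set's geometries. On that yardstick C1-C3 has made 41% of its change in bond order at the transition state of channel 2, and O4-C2 has made 45% of its change in bond order. For the bond that breaks, C1-O4 has made 56% of its change in bond order. On the two new bonds: at the transition state of channel 2, O4-C2 and C1-C3 are about equally far along.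

Now channel 1. Its saddle point shows lengths of 2.36 Å for C1-C2 and 1.98 Å for O4-C3 and 2.12 Å for C1-O4 at the transition state of channel 1. Here too, O4-C3 at the transition state of channel 1, 1.98 Å, is shorter than C1-O4, 2.12 Å. On progress, C1-C2 has made 40% of its change in bond order at the transition state of channel 1, and O4-C3 has made 39% of its change in bond order. For the bond that breaks, C1-O4 has made 58% of its change in bond order. On the two new bonds: at the transition state of channel 1, C1-C2 and O4-C3 are about equally far along. Between the two bonds to oxygen, C1-O4 is further along than O4-C3 at the transition state of channel 1.

Next come the energies, and a note on how they are quoted: what follows is electronic energy at B3LYP-D3/TZVP in the gas phase wherever nothing else is named, with each barrier counted from the separate reactants, each as the data set optimised it on its own. The energies are the RGD1 data set's own, at B3LYP-D3/TZVP; the set assigned each saddle point to its reaction with a trained classifier and reports no path followed from any of them at a DFT level; bond orders and charges are ours, at B3LYP-D3(BJ)/def2-SVP on the data set's geometries. Channel 2 has a barrier of 63.5 kcal/mol in electronic energy at B3LYP-D3/TZVP in the gas phase (above the separate reactants, each as the data set optimised it on its own) on channel 2. Channel 1 has a barrier of 64.5 kcal/mol in electronic energy at B3LYP-D3/TZVP in the gas phase (above the separate reactants, each as the data set optimised it on its own) on channel 1. Side by side, the barrier in electronic energy at B3LYP-D3/TZVP in the gas phase (above the separate reactants, each as the data set optimised it on its own) of channel 2 lies 1.1 kcal/mol below that of channel 1. No winner is named among these channels: the data set holds further channels from this reactant that are not told here. For the products, the reaction energy in electronic energy at B3LYP-D3/TZVP in the gas phase (between the molecules of the two sides, each as the data set optimised it on its own) on channel 2, -33.3 kcal/mol, is lower than that on channel 1, -25.2 kcal/mol.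

What sets the two saddle points apart? The bond common to both is C1-O4. In length, C1-O4 at the transition state of channel 1, 2.12 Å, is longer than that bond at the transition state of channel 2, 2.03 Å. In bond order, the share of its change in bond order that C1-O4 has made at the transition state of channel 1, 58%, and that at the transition state of channel 2, 56%, are about the same. As to where each saddle point sits between its two sides, the transition state is central in both channels.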